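In `CC1(C)[CH:4]=[CH:9][CH:1]=[CH:7]1.C[C:3](c1ccccc1)=[S:5]>>CC1(C)[C@H:4]2[CH:9]=[CH:1][C@@H:7]1[S:5][C@@:3]2(C)c1ccccc1`, two bonds have to be made, C4-C3 and C7-S5. The bonds that give way are double bonds: C3-S5 drops to a single bond, and C4-C9 and C1-C7 each drop to a single bond, while C9-C1 rises to a double bond. In the five-membered ring of `CC1(C)[CH:4]=[CH:9][CH:1]=[CH:7]1`, C4 and C7 are the two outer carbons of the diene unit, and the fifth ring atom, which carries two methyl groups, is joined to both of them. In `C[C:3](=[S:5])c1ccccc1`, C3 carries a methyl group and a phenyl group and is double-bonded to S5. The drawn product contains a new six-membered ring of C4, C9, C1, C7, S5 and C3, and the carbon with the two methyl groups bridges C4 and C7. The step drawn here, read from left to right, is a hetero-Diels-Alder reaction of a diene with a thiocarbonyl compound. At the transition state the reacting atoms form a ring of six atoms, and this saddle point is the exo one, with the phenyl group as reference.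

How high is this saddle point? Does its height depend on where the count starts? How far does the number move when the energy method changes on unchanged geometries, and how far when a surrounding medium enters?

Unless something else is named, an energy here is an electronic energy at ωB97M-V/def2-TZVP on geometries from B3LYP-D3(BJ)/def2-SVP in the gas phase and a barrier is counted from the separated molecules. The calculation gives the saddle point a barrier of 14.4 kcal/mol at ωB97M-V/def2-TZVP//B3LYP-D3(BJ)/def2-SVP in the gas phase, in electronic energy, above the separated molecules. The two partners also form a complex, and that minimum is a second possible zero. Taken from there, the same saddle point has a barrier of 19.6 kcal/mol at ωB97M-V/def2-TZVP//B3LYP-D3(BJ)/def2-SVP in the gas phase, in electronic energy, above the complex of the two partners. How far apart do the two zeros lie at the level of the geometries? Counted from the complex of the two partners the barrier in electronic energy at B3LYP-D3(BJ)/def2-SVP in the gas phase is 7.0 kcal/mol higher than counted from the separated molecules. One caution: in a basis of this size each partner borrows the other's basis functions once the two are close, which lowers the complex and the transition state by a few kcal/mol against the separated molecules (basis-set superposition).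

The next comparison keeps the structures fixed and changes only the method for the energy. On the geometries optimised at B3LYP-D3(BJ)/def2-SVP, the saddle point's and those of the minima on both sides, the barrier in electronic energy above the separated molecules in the gas phase comes to 9.0 kcal/mol at B3LYP-D3(BJ)/def2-SVP, 11.6 kcal/mol at M06-2X/6-31G(d), 14.7 kcal/mol at M06-2X/def2-TZVP, 10.3 kcal/mol at PBE0-D3(BJ)/def2-TZVP and 14.4 kcal/mol at ωB97M-V/def2-TZVP. Each of these values can also be read as a shift from the starting value. Going from B3LYP-D3(BJ)/def2-SVP to M06-2X/6-31G(d)//B3LYP-D3(BJ)/def2-SVP, in electronic energy in the gas phase, raises the barrier, counted from the separated molecules, by 2.6 kcal/mol. In the same way, going from B3LYP-D3(BJ)/def2-SVP to M06-2X/def2-TZVP//B3LYP-D3(BJ)/def2-SVP, in electronic energy in the gas phase, raises the barrier, counted from the separated molecules, by 5.7 kcal/mol. Likewise, going from B3LYP-D3(BJ)/def2-SVP to PBE0-D3(BJ)/def2-TZVP//B3LYP-D3(BJ)/def2-SVP, in electronic energy in the gas phase, raises the barrier, counted from the separated molecules, by 1.3 kcal/mol.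

The medium comes last: does the barrier move once a continuum surrounds the reacting pair? The barrier, counted from the separated molecules, moves by 0.4 kcal/mol on the way from the gas phase into a conductor-like polarizable continuum model of toluene, at B3LYP-D3(BJ)/def2-SVP, in electronic energy: the two values count as about the same. With the second model of that solvent, the barrier, counted from the separated molecules, rises by 2.5 kcal/mol on the way from the gas phase into the SMD (solvation model based on density) continuum model of toluene, at B3LYP-D3(BJ)/def2-SVP, in electronic energy. For the other solvent, the barrier, counted from the separated molecules, moves by 0.8 kcal/mol on the way from the gas phase into a conductor-like polarizable continuum model of acetonitrile, at B3LYP-D3(BJ)/def2-SVP, in electronic energy: the two values count as about the same. Its second model gives this result: the barrier, counted from the separated molecules, rises by 2.2 kcal/mol on the way from the gas phase into the SMD (solvation model based on density) continuum model of acetonitrile, at B3LYP-D3(BJ)/def2-SVP, in electronic energy.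

Where does the step lead? The path has a reaction energy of -13.0 kcal/mol at B3LYP-D3(BJ)/def2-SVP in the gas phase, in electronic energy, between the minima at the two ends of the path. The step shows a reaction energy of -18.5 kcal/mol at ωB97M-V/def2-TZVP//B3LYP-D3(BJ)/def2-SVP in the gas phase, in electronic energy, between the minima at the two ends of the path.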